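Notes to self, the pair as drawn: `O=c1o[cH:1][cH:4][cH:6][c:8]1C(F)(F)F.FC(F)(F)[C:5]#[CH:9]>>O=C1O[C@@H:1]2[CH:4]=[CH:6][C@@:8]1(C(F)(F)F)[C:5](C(F)(F)F)=[CH:9]2` and `O=c1o[cH:1][cH:4][cH:6][c:8]1C(F)(F)F.COB(OC)[C:5]#[CH:9]>>COB(OC)[C:5]1=[CH:9][C@H:1]2OC(=O)[C@:8]1(C(F)(F)F)[CH:6]=[CH:4]2`.

One class holds both reactions shown: taken from left to right as drawn, either one is a Diels-Alder reaction of a 2-pyrone with an alkyne.

One group separates the two: on alkyne carbon C5 the trifluoromethyl member carries a trifluoromethyl group, and the dimethoxyboryl member carries a dimethoxyboryl group, with boron bonded straight to C5. Left-hand side, both members: the same pyrone, a six-membered ring of the ring oxygen, the carbonyl carbon, C8, C6, C4 and C1, with a trifluoromethyl group on C8, plus a terminal alkyne, C5 triple-bonded to C9, with hydrogen on C9. Right-hand side, both members: one molecule, a bridged bicycle with C1 and C8 as bridgeheads. Three two-atom bridges join them: C4-C6, C5-C9 and the ester link of ring oxygen and carbonyl carbon. New on the right: C8-C5 and C1-C9, the two bonds that form. No bond breaks as drawn. The rest of the change lies in the multiple bonds. C6-C4 rises to a double bond. C8-C6 and C4-C1 each drop to a single bond. C5-C9 goes from triple to double. The changed group sits directly on one of the atoms whose bonds change, on both sides: on the left on C5 of the triple bond, on the right on C5 of the new double bond, with C5 also bonded to C8.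

Gas phase and electronic energy are common to the four reaction energies; the structures of reactants and products were optimised once, at B3LYP-D3(BJ)/def2-SVP, and both levels use them; either member's reaction energy is a difference between the separate, relaxed molecules of the two sides: right-hand side less left-hand side; reaction energies are ranked with their signs, the more negative being the lower, and not ranked at 1.0 kcal/mol or less apart.

At B3LYP/def2-SVP the reaction energy of the trifluoromethyl member is -30.4 kcal/mol and that of the dimethoxyboryl member -22.1 kcal/mol: a difference of 8.3 kcal/mol, and the trifluoromethyl member lies lower.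

The trifluoromethyl member has a reaction energy of -39.7 kcal/mol at B3LYP-D3(BJ)/def2-SVP, the dimethoxyboryl member one of -33.3 kcal/mol: a difference of 6.4 kcal/mol, and the trifluoromethyl member lies lower.

The dimethoxyboryl member's reaction energy less the trifluoromethyl member's equals the energy of an exchange on paper, in which the dimethoxyboryl member's reaction runs forwards and the trifluoromethyl member's backwards.

The trifluoromethyl member's reaction energy shifts by -9.3 kcal/mol between B3LYP/def2-SVP and B3LYP-D3(BJ)/def2-SVP; the dimethoxyboryl member's shifts by -11.2 kcal/mol; the difference was +8.3 kcal/mol and becomes +6.4 kcal/mol: a change of 1.9 kcal/mol.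

From 315 reactions of this class 533 pairs were formed and counted: by size, reaction energies shift by 8.9 kcal/mol in the median and differences change by 1.1 kcal/mol; eight in ten differences change by no more than 2.3 kcal/mol; for the 419 pairs that can be ranked at B3LYP/def2-SVP, the ranking at B3LYP-D3(BJ)/def2-SVP is the same in 364, reversed in 4 and too close to call in 51; this pair was itself counted.

In the case of one more pair from this class, take the difference as it stands at B3LYP/def2-SVP and use that value at B3LYP-D3(BJ)/def2-SVP: eight pairs out of ten stay within 2.3 kcal/mol; the lower member stays the lower in 364 of 419 pairs that can be ranked; the 1.1 kcal/mol of a difference compares with 8.9 kcal/mol for a reaction energy on its own: at least double; the accuracy of either level is not what these counts test.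

This pair's own difference changes by 1.9 kcal/mol between the two settings, within the rule's 2.3 kcal/mol; and the trifluoromethyl member keeps the lower reaction energy from B3LYP/def2-SVP to B3LYP-D3(BJ)/def2-SVP.

How often such an estimate holds was counted on some computed cases of the class; for further cases it may hold less often.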